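Take nothing on trust; begin with what the drawing itself can prove. At the reactant end of the path stand two separate molecules, and the whole change is written as `CC[C:5]#[N+:7][N-:8]C.O=[N+]([O-])c1ccc([C:4]#[CH:3])cc1>>CC[c:5]1[n:7][n:8](C)[cH:3][c:4]1-c1ccc([N+](=O)[O-])cc1`. The step drawn here, read from left to right, is a 1,3-dipolar cycloaddition of a nitrile imine to an alkyne.

Read the left side atom by atom. In one molecule C5 carries an ethyl group and is drawn with a triple bond to N7, which bears a formal positive charge. N7 is joined to N8, which bears a formal negative charge and a methyl group. In the other molecule C4 and C3 are joined by a triple bond; C4 carries a benzene ring with a nitro group para to it, and C3 carries one hydrogen. At this end C5 and C4 share no bond, and N8 and C3 share none.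

The right side holds a five-membered ring. Walking round that ring gives C5, N7, N8, C3 and C4. Two bonds form to close it: C5-C4 and N8-C3. C5-N7 and C4-C3, both drawn triple on the left, stand in that ring on the right.

So much the drawing can vouch for. Everything beyond it needs a calculation behind it. From here on, energies are given in electronic energy at B3LYP-D3(BJ)/def2-SVP in the gas phase, unless something else is named, and a barrier is counted from the complex of the two partners. Likewise, the bond orders are of Wiberg's kind, in the IAO basis. The path has a single stage.

Where, then, does the transition state lie? The transition state comes at 23% of the stretch of the path in which the bonds change. What separates C5 from C4 there, and N8 from C3? 23% of the way along the stretch of the path in which the bonds change the electronic energy at B3LYP-D3(BJ)/def2-SVP in the gas phase lies 8.2 kcal/mol above the complex of the two partners; C5-C4 measures 2.48 Å (bond order 0.16), N8-C3 measures 2.23 Å (0.25). How high is the barrier that these four atoms must pass? The calculation finds a barrier of 8.2 kcal/mol at B3LYP-D3(BJ)/def2-SVP in the gas phase, in electronic energy, above the complex of the two partners. What does a second level of theory make of it? There the climb comes out as a barrier of 10.2 kcal/mol at ωB97M-V/def2-TZVP//B3LYP-D3(BJ)/def2-SVP in the gas phase, in electronic energy, above the complex of the two partners. How far have the bond changes come at this transition state? Judged by how far the bond changes have come at the transition state, 15% on average (under 40% early, over 60% late), the transition state is early; the per cent of the stretch says where it lies on the way, which is another measure.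

Now press on past the transition state: what length and what order does each of C5-C4 and N8-C3 carry at the next point worth checking? 51% of the way along the stretch of the path in which the bonds change the electronic energy at B3LYP-D3(BJ)/def2-SVP in the gas phase lies 5.8 kcal/mol below the complex of the two partners; C5-C4 measures 2.12 Å (bond order 0.53), N8-C3 measures 1.89 Å (0.66). The point at 51% of that stretch is not the path's end: its energy stands 98.7 kcal/mol above the minimum at the product end of the path. The calculation assigns the step a -104.5 kcal/mol reaction energy at B3LYP-D3(BJ)/def2-SVP in the gas phase, in electronic energy, between the minima at the two ends of the path.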